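A: Read the left side of `CO[CH:1](OC)[c:8]1[n:2][o:6][c:3](=O)[o:9]1>>CO[CH:1](OC)[N:2]=[C:8]=[O:9].O=[C:3]=[O:6]` group by group. C1 carries one hydrogen and two methoxy groups, and its fourth bond goes to C8, a ring carbon.

B: Which atoms make up the ring?

A: Five atoms: C8, N2, O6, C3 and O9. N2 stands next to C8 and is joined to O6, O9 is the other ring neighbour of C8, and C3 lies between O6 and O9 and carries a carbonyl oxygen outside the ring.

B: And the right side?

A: Two molecules. One is `O=[C:3]=[O:6]`, built from C3, O6 and the carbonyl oxygen. The other is `CO[CH:1](OC)[N:2]=[C:8]=[O:9]`, in which C1 still bears its hydrogen and both methoxy groups.

B: Which heavy neighbour has C1 taken in place of C8?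

A: N2. The chain runs from C1 through N2 and C8 to O9, so the carbon with the two methoxy groups has changed its partner from the ring carbon to the ring nitrogen.

B: Then C1-N2 forms and C1-C8 breaks. How does the carbon dioxide get free?

A: The ring has to open at two places. N2-O6 breaks and C3-O9 breaks, and those two cuts separate C3 and O6 from N2, C8 and O9.

B: What becomes of the atoms at the cuts?

A: O6 now has C3 as its one neighbour, and O6-C3 rises to a double bond. O9 now has C8 as its one neighbour, and C8-O9 rises to a double bond. C8 stays bonded to N2 and ends up between N2 and O9.

B: Count the changes: one bond forms, three break, two rise to double bonds. All of them belong to one step with one saddle point. How high is it?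

A: Energies are electronic, at B3LYP-D3(BJ)/def2-SVP; the barrier is counted from the minimum at the reactant end of the path; each number in a solvent rests on single points at the gas-phase geometries and is set against the gas phase; 0.5 kcal/mol or less counts as about the same.

B: The calculation gives the step a barrier of 32.8 kcal/mol in the gas phase.

A: In the conductor-like model acetonitrile raises the barrier by 0.3 kcal/mol and toluene raises it by 0.2 kcal/mol: both count as about the same as in the gas phase.

B: In SMD acetonitrile lowers the barrier by 0.1 kcal/mol and toluene lowers it by 0.2 kcal/mol: both count as about the same as in the gas phase.

A: For each solvent the two continuum models, the conductor-like one and SMD, give barriers within 0.5 kcal/mol of each other.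

B: By charge is meant the IAO charge.

A: The labelled atoms as drawn are C1, N2, C3, O6, C8 and O9: C1-N2 forms, C1-C8, N2-O6 and C3-O9 break, and C8-O9 and O6-C3 rise to double bonds.

B: Signs aside, the labelled atoms bear 0.42 e more charge at the transition state than at the reactant end of the path.

A: Of every 100 steps computed alike whose labelled atoms bear over 0.10 e more charge, signs aside, at the transition state, acetonitrile in the conductor-like model lowers the barrier in 64, leaves it about the same in 20 and raises it in 16: this step is one of the 20 with about the same barrier; in SMD acetonitrile leaves this step's barrier about the same. B3LYP-D3(BJ)/def2-SVP puts this step's gas-phase barrier too low: on the same geometries ωB97M-V/def2-TZVP gives 40.3 kcal/mol.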